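Which bonds have to be made and broken in `CCOC(=O)[C:8](=[CH2:2])[CH2:9][S@:4](C)=[O:6]>>CCOC(=O)[C:8]([CH2:2][O:6][S:4]C)=[CH2:9]`? You make one, C2-O6, and you break one, C9-S4.

As drawn, from left to right, this step is a [2,3]-sigmatropic rearrangement of an allylic sulfoxide or selenoxide (the Mislow-Evans type).

What do you have on the left? It is an ethyl acrylate: the ethyl ester group stands on C8, and C8 is double-bonded to the terminal methylene C2. The other substituent on C8 is the methylene C9, and C9 is bonded to the sulfoxide sulfur S4. That sulfur carries a methyl group and the oxygen O6, and it is drawn with a defined configuration.

And what stands on the right? It is again an ethyl acrylate, and it is also a sulfenate ester. C2 is now a methylene bearing O6, O6 is bonded to S4, and the sulfur has no stereo mark as drawn. What happens to the bonds between these atoms? C8-C9 rises to a double bond, which makes C9 the terminal methylene of the product. C2-C8 drops to a single bond, and S4-O6 drops to a single bond.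

Each reaction energy is taken between the reactant and the product, each at its lowest located minimum; both levels are run on one set of geometries, from B3LYP-D3(BJ)/def2-SVP; electronic energies in the gas phase are used throughout.

At B3LYP-D3(BJ)/def2-SVP this step's reaction energy is -7.0 kcal/mol; at ωB97M-V/def2-TZVP it is 3.2 kcal/mol: a shift of +10.2 kcal/mol; the two levels give the reaction energy opposite signs.

Within the class, over 139 counted steps, the same change of level shifts the reaction energy by +8.8 kcal/mol in the median, by +2.1 kcal/mol to +10.7 kcal/mol in eight of ten; this step, one of those counted, lies inside that span.

With a further step of this class in hand, the reaction energy at ωB97M-V/def2-TZVP is estimated as the one at B3LYP-D3(BJ)/def2-SVP plus 8.8 kcal/mol, with a margin of 6.7 kcal/mol (how far that span reaches from its median); the margin tells how well the one level can stand in for the other in this class, not how accurate either is.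

For this step the rule yields -7.0 kcal/mol plus 8.8 kcal/mol, that is 1.8 kcal/mol; the calculation at ωB97M-V/def2-TZVP has 3.2 kcal/mol; the difference, 1.4 kcal/mol, is inside the margin.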